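As drawn in `COc1ccccc1[B@@H-:7](C)[N+:9](C)=[CH2:8]>>COc1ccccc1[B:7](C)[N:9](C)[CH3:8]`, B7 of the reactant bears four groups: a methyl group, the hydrogen H7, N9, and a phenyl ring with a methoxy group on the ring carbon next to the one joined to boron. N9 carries a methyl group of its own and is joined to B7 by a single bond and to C8 by a double bond. C8 is a methylene end with two hydrogens. The drawing places a formal negative charge on B7 and a formal positive charge on N9, and the reactant as a whole is neutral. H7 and C8 are linked through the chain of B7 and N9, and H7 moves along that chain from boron to carbon. In this step the H7-C8 bond forms, the B7-H7 bond breaks, and C8-N9 drops to a single bond. In the product, C8 carries three hydrogens as a new methyl group on N9; B7, now neutral, bears three groups, and N9, now neutral, bears B7 and two methyl groups.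

Of this reaction's class 57 reactions are computed by us and summarised on a card (the numbers of one class's reactions, counted together); each is, as drawn, a hydride shift from boron to carbon in the Lewis adduct of a borane and an imine; they all start from the adduct of borane, dimethylborane, or another borane with a hydrogen on boron, and the N-methylimine of cyclobutanone, an imine of formaldehyde, an imine of acetone, or an N-methyl ketimine with two identical carbon groups on the imine carbon, and have their barrier counted from that adduct, not from the free reactants. The level is ωB97M-V/def2-TZVP//B3LYP-D3(BJ)/def2-SVP in the gas phase, the energies are electronic, and a barrier counts from the minimum at the reactant end of the path. The barriers on the card centre on a median of 25.1 kcal/mol and, for eight of ten, stay between 20.9 kcal/mol and 28.8 kcal/mol. On its own members, one left out at a time, the card's estimate errs by 2.6 kcal/mol on the mean and stays within two kcal/mol for 49% of them. For this reaction, left out of the count, the card says 25.0 kcal/mol. The barrier that the calculation finds for this reaction is 28.3 kcal/mol. Held against the range that eight in ten of the card's barriers fill, this barrier lies inside it. At 3.3 kcal/mol too low, the estimate's miss is larger than the card's mean error of 2.6 kcal/mol. At the saddle point, H7-C8: between 1.88 Å and 1.99 Å in eight of ten of the card's reactions, 1.93 Å by the card's estimate, 1.91 Å in the calculation; B7-H7: between 1.25 Å and 1.27 Å in eight of ten of the card's reactions, 1.26 Å by the card's estimate, 1.26 Å in the calculation.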